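The step as drawn is `[BH3-:2][NH3+:5].COc1cccc(C[CH:1]=[O:8])c1>>[BH2:2][NH2:5].COc1cccc(C[CH2:1][OH:8])c1`. On the left stand two molecules. One is a boron-nitrogen compound: boron B2 and nitrogen N5 are joined by one bond, B2 carries three hydrogens, among them H2, and a formal minus charge, and N5 carries three hydrogens, among them H5, and a formal plus charge. The other holds an aldehyde group: its carbon C1 carries O8 by a double bond, one hydrogen and a methylene group. That methylene group links C1 to a benzene ring, and a methoxy group stands on the same ring, meta to this chain.

Which atoms take part? Four heavy atoms carry the change: C1, O8, B2 and N5. The methoxy group, the ring and the methylene group appear unchanged on the right.

Where do the two hydrogens end up? On the right, the former H2 stands on C1 and the former H5 stands on O8, so the boron atom gives one hydrogen to carbon and the nitrogen atom gives one to oxygen. C1 now carries two hydrogens, and the aldehyde group has become a primary alcohol group. B2 and N5 keep two hydrogens each, their formal charges are gone, and the bond between them is drawn single on both sides.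

How many bonds change as drawn? Two bonds break and two form, and the carbon-oxygen double bond of the aldehyde drops to a single bond. All of this belongs to one step, with one saddle point between the two partners and the two products.

How high does this saddle point stand above the two partners? Each number in a solvent rests on single points at the gas-phase geometries, in electronic energy at B3LYP-D3(BJ)/def2-SVP, and is set against the gas phase; the barrier is counted from the complex of the two partners; up to 0.5 kcal/mol counts as about the same. The calculation finds a barrier of 9.3 kcal/mol in the gas phase.

The conductor-like model raises the barrier by 4.7 kcal/mol in acetonitrile and raises it by 2.6 kcal/mol in toluene. SMD raises the barrier by 6.3 kcal/mol in acetonitrile and raises it by 2.9 kcal/mol in toluene. For acetonitrile SMD leaves the barrier 1.6 kcal/mol above the conductor-like model's, the larger of the two gaps between the models.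

By charge is meant the IAO charge. The named atoms are C1 and O8 of the aldehyde group, B2 and N5 of the boron-nitrogen compound, and the hydrogens H2 and H5: B2-H2 and H5-N5 break, H2-C1 and H5-O8 form, and C1-O8 drops to a single bond. At the transition state the named atoms bear 0.11 e less charge, signs aside, than at the reactant end of the path. Of every 100 steps computed alike whose named atoms bear over 0.10 e less charge, signs aside, at the transition state, acetonitrile in the conductor-like model lowers the barrier in 30, leaves it about the same in 35 and raises it in 35: this step is one of the 35 with the higher barrier; in SMD acetonitrile raises this step's barrier.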